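The question is which bonds change in `C/[CH:1]=[CH:6]/[CH:8]=[CH:2]\[C:4](Cc1ccccc1)=[C:3]=O>>C[C@H:1]1[CH:6]=[CH:8][CH:2]=[C:4](Cc2ccccc2)[C:3]1=O`, what barrier the calculation gives for this step, and what allowance its class gives for a next step.

C1 is one end of the diene and carries a methyl group and one hydrogen; its neighbour C6 carries one hydrogen. C3, at the other end of the chain, is the central carbon of the ketene: it carries the oxygen and is doubly bonded to C4. C4 carries a benzyl group and is joined to C2. C2 and C8 each carry one hydrogen and share the inner double bond, drawn cis, with C6 and C4 on the same side of it. The outer double bond, between C1 and C6, is drawn trans.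

The step drawn here, read from left to right, is a six-electron ring closure of a dienylketene to a cyclohexa-2,4-dienone.

The six atoms C1, C6, C8, C2, C4 and C3 take part. C3-C1 forms, and it is the one bond that forms; no bond breaks. C4-C2 rises to a double bond, and C8-C6 rises to a double bond. C3-C4 drops to a single bond, C2-C8 drops to a single bond, and C6-C1 drops to a single bond. The oxygen stays on C3 by its double bond. The methyl group and the benzyl group appear in no bond that changes.

The product `C[C@H:1]1[CH:6]=[CH:8][CH:2]=[C:4](Cc2ccccc2)[C:3]1=O` has a new six-membered ring: C3 is now a ring ketone carbon, and C1 is a stereocentre bearing the methyl group and one hydrogen.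

Geometries from B3LYP-D3(BJ)/def2-SVP; on them electronic energies in the gas phase, barriers from the minimum at the reactant end of the path. This step's barrier reads 5.4 kcal/mol at B3LYP-D3(BJ)/def2-SVP and 6.6 kcal/mol at B3LYP-D3(BJ)/def2-TZVP, a move by +1.2 kcal/mol. Over 44 steps of the class, computed alike, that change has a median of +1.0 kcal/mol; its middle eight tenths run from +0.9 kcal/mol to +1.2 kcal/mol: this step lies at the upper edge of that span. A next step of this class computed alike: its barrier at B3LYP-D3(BJ)/def2-SVP plus the class's median, give or take 0.2 kcal/mol, is what to expect at B3LYP-D3(BJ)/def2-TZVP: it held in eight of ten or more of these steps. For this step the sum is 6.4 kcal/mol and the barrier at B3LYP-D3(BJ)/def2-TZVP 6.6 kcal/mol: 0.2 kcal/mol apart, within the allowance.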